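`CC[N+:8](=[CH2:1])[O-:9].COC(=O)OC[C:4]#[CH:7]`

Two bonds have to be made here, C1-C7 and O9-C4, and the drawing breaks none outright. The reaction as drawn is `CC[N+:8](=[CH2:1])[O-:9].COC(=O)OC[C:4]#[CH:7]>>CC[N:8]1[CH2:1][CH:7]=[C:4](COC(=O)OC)[O:9]1`. The step drawn here, read from left to right, is a 1,3-dipolar cycloaddition of a nitrone to an alkyne.

Take the left side apart atom by atom. The nitrone `CC[N+:8](=[CH2:1])[O-:9]` has an ethyl group on N8, and N8 carries a formal plus charge. N8 is joined to the methylene end C1 by a double bond and to O9, which carries the formal minus charge, by a single bond. So the two atoms that take up new bonds on this partner are C1 and O9, with N8 between them. The alkyne `COC(=O)OC[C:4]#[CH:7]` has its triple bond between C7 and C4. C7 is the bare end, with one hydrogen on it. C4 bears the side chain, a methylene group that carries a methyl carbonate.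

On the right side, C1 is joined to C7 and O9 to C4, which closes a ring of five atoms: N8, C1, C7, C4 and O9. C1-N8 drops to a single bond, and the formal charges on N8 and O9 are gone. C7-C4 is drawn triple on the left and double on the right, so the ring keeps one double bond, with the side chain still on C4 and the ethyl group still on N8.

Now the path, read from the reactant end. The setting, unless another is named: electronic energy, B3LYP-D3(BJ)/def2-SVP, the gas phase; a barrier is measured from the complex of the two partners. Bond orders are Wiberg bond orders in the IAO basis. Along the path the bonds change in one stage.

Keep an eye on the gap between C1 and C7 and on the gap between O9 and C4: once 24% of the stretch of the path in which the bonds change lies behind, the electronic energy at B3LYP-D3(BJ)/def2-SVP in the gas phase has come to 10.4 kcal/mol above the complex of the two partners; C1-C7 measures 2.38 Å (bond order 0.17), O9-C4 measures 2.30 Å (0.15).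

Where on this path does the transition state lie? The transition state comes at 40% of the stretch of the path in which the bonds change. And what do the two forming bonds say about its position? The two forming bonds have made 31% of their change in bond order at the transition state, on average: by that measure (under 40% early, over 60% late) it is early; where it lies on the way, in per cent of the stretch, is another measure. How high is the transition state? The calculation finds a barrier above the complex of the two partners, in electronic energy at B3LYP-D3(BJ)/def2-SVP in the gas phase that comes to 13.0 kcal/mol. Beside that stands a barrier above the complex of the two partners, in electronic energy at ωB97M-V/def2-TZVP//B3LYP-D3(BJ)/def2-SVP in the gas phase that comes to 16.1 kcal/mol.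

Now read C1-C7 and O9-C4 again on the descent: once 51% of the stretch of the path in which the bonds change lies behind, the electronic energy at B3LYP-D3(BJ)/def2-SVP in the gas phase has come to 11.2 kcal/mol above the complex of the two partners; C1-C7 measures 2.00 Å (bond order 0.54), O9-C4 measures 2.05 Å (0.42).

From the point at 51% of that stretch the energy has 55.3 kcal/mol yet to fall to the minimum at the product end of the path. For the step as drawn, the computed result is a reaction energy between the minima at the two ends of the path, in electronic energy at B3LYP-D3(BJ)/def2-SVP in the gas phase that comes to -44.1 kcal/mol.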